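`CC(=O)[N-:1][N+:8](C)=[CH2:2].CC(=O)[C:5](C)=[CH2:9]`

Which bonds have to be made and broken among N1, C2, C5 and C9? Read them off the reaction as drawn: `CC(=O)[N-:1][N+:8](C)=[CH2:2].CC(=O)[C:5](C)=[CH2:9]>>CC(=O)[N:1]1[N:8](C)[CH2:2][CH2:9][C@:5]1(C)C(C)=O`. As drawn, from left to right, this step is a 1,3-dipolar cycloaddition of an azomethine imine to an alkene.

What do you have on the left? You have `[CH2:2]=[N+:8](C)[N-:1]C(C)=O`, which carries an acetyl group on N1, and N1 bears the formal negative charge. N8 bears the formal positive charge and a methyl group, and it is double-bonded to C2, a methylene end. Its partner is `[CH2:9]=[C:5](C)C(C)=O`, in which C5 is double-bonded to C9, also a methylene end. C5 carries a methyl group and an acetyl group. And what do you find on the right? You find `CC(=O)[N:1]1[N:8](C)[CH2:2][CH2:9][C@:5]1(C)C(C)=O`, a neutral five-membered ring made up of N1, N8, C2, C9 and C5. Which bonds are new? C2-C9 forms, and N1-C5 forms. Does any atom leave its partner? None does: C2-N8 drops to a single bond, and C9-C5 drops to a single bond. Both formal charges are gone from the drawing. Look at C5 once more: it now carries N1, C9, a methyl group and an acetyl group, and you see it drawn with one definite configuration.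

The comparison is of electronic energies in the gas phase; one set of geometries, optimised at B3LYP-D3(BJ)/def2-SVP, serves both levels; each reaction energy is taken between the separate, relaxed molecules of the two sides. For this step the calculation gives a reaction energy of -35.1 kcal/mol at B3LYP/def2-SVP and of -46.2 kcal/mol at B3LYP-D3(BJ)/def2-SVP: the reaction energy shifts by -11.1 kcal/mol. Among the 494 steps counted for this class, the same change of level shifts the reaction energy by -8.6 kcal/mol in the median, by -10.2 kcal/mol to -7.3 kcal/mol in eight of ten; among those counted, this step lies under that span. For a further step of this class, the class's rule gives that step's reaction energy at B3LYP-D3(BJ)/def2-SVP as the one at B3LYP/def2-SVP less 8.6 kcal/mol, usually to within 1.6 kcal/mol, that span's farthest reach from its median; what the margin covers is the shift's spread among the counted steps, not the error of either level. On this step: -35.1 kcal/mol less 8.6 kcal/mol gives -43.7 kcal/mol, where B3LYP-D3(BJ)/def2-SVP gives -46.2 kcal/mol; the two values lie 2.5 kcal/mol apart, outside the margin; taken over unchanged, the value at B3LYP/def2-SVP would lie 11.1 kcal/mol from the one at B3LYP-D3(BJ)/def2-SVP.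

How often such an estimate holds was counted on some computed cases of the class; for further cases it may hold less often.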